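Two groups stand at the reacting atoms of `O=C(C(F)(F)F)[C@H:5]1[CH:8]=[CH:1][CH2:9][C:4](=O)[O:3]1>>O=[C:4]=[O:3].O=C(C(F)(F)F)/[CH:5]=[CH:8]/[CH:1]=[CH2:9]`: a trifluoroacetyl group on C5, the carbon that also bears the ring oxygen O3, and a carbonyl oxygen on C4, the ring carbon bonded to O3 and to the methylene carbon C9. As drawn, from left to right, this step is a retro-hetero-Diels-Alder loss of carbon dioxide from a 3,6-dihydro-2-pyranone to a diene. The reactant `O=[C:4]1[CH2:9][CH:1]=[CH:8][C@H:5](C(=O)C(F)(F)F)[O:3]1` is a six-membered cyclic ester, and its one ring double bond is C1-C8. Two molecules stand on the product side. One is carbon dioxide, `O=[C:4]=[O:3]`, built from C4, O3 and the carbonyl oxygen on C4. The other is the open-chain diene `[CH2:9]=[CH:1]/[CH:8]=[CH:5]/C(=O)C(F)(F)F`, which has the trifluoroacetyl group on its end carbon C5 and a methylene end at C9. Two bonds break: C9-C4 and C5-O3. C8-C5 rises to a double bond, drawn trans, and C9-C1 rises to a double bond. O3-C4 rises to a double bond as well, while C1-C8 drops to a single bond. The reactant's drawing gives C5 a defined configuration; on the product side that stereocentre is gone, and the carbonyl of the trifluoroacetyl group is attached directly to the diene. For both reaction energies the reactant side's energy is taken off the product side's: a difference between the separate, relaxed molecules of the two sides; a single level serves throughout, B3LYP-D3(BJ)/def2-SVP in the gas phase, for geometries and harmonic frequencies too; the class is one in which one molecule becomes two; 298.15 K, every species an ideal gas at 1 atm. This step's reaction energy: -5.4 kcal/mol in electronic energy, -20.4 kcal/mol in free energy; the correction is -15.0 kcal/mol. The entropy term alone comes to -12.9 kcal/mol: two molecules move and turn freely where one did, and what was vibration is now free motion; zero-point energy and thermal enthalpy make up the other -2.1 kcal/mol of the correction. Across all classes, over 8,144 computed steps in which one molecule becomes two (none larger than 24 non-hydrogen atoms), around a median of -15.1 kcal/mol, four in five of the corrections lie from -17.1 kcal/mol to -13.3 kcal/mol; for a step whose class is not counted, that gives: electronic reaction energy less 15.1 kcal/mol, margin 2.0 kcal/mol. That margin comes from the steps counted, most of which lose a small molecule, and does not hold for every class: many steps that split a molecule take off about 18 kcal/mol. Within the class, over 492 counted steps, the correction has its median at -14.5 kcal/mol; -15.2 kcal/mol to -13.7 kcal/mol holds four of five; this step's own correction lies inside that range. To estimate the reaction energy in free energy of a further step of this class, take 14.5 kcal/mol off its electronic reaction energy and allow 0.8 kcal/mol (how far that range reaches from its median); the margins told here describe the correction's spread, not the reaction energy's accuracy. Worked on this step, the rule by the count of molecules gives -20.5 kcal/mol; computed: -20.4 kcal/mol; 0.1 kcal/mol apart, inside the count's margin of 2.0 kcal/mol. With the class's median instead, -5.4 kcal/mol less 14.5 kcal/mol makes -19.9 kcal/mol, 0.5 kcal/mol away from the computed -20.4 kcal/mol, inside the class's margin of 0.8 kcal/mol; of the two the rule by the count of molecules lands nearer.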